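Start with the groups on the reacting atoms in `C/[C:5](N)=[C:2](/C)C[C:6](=O)[OH:8]>>C[C:5](N)([OH:8])[C:2]1(C)C[C:6]1=O`: an amino group and a methyl group sit on C5, a methyl group and a methylene group sit on C2, and a carboxylic acid group has C6 as its carbon and O8 as its hydroxyl oxygen.

The steps of one class all share one pattern of changing bonds between the same elements; in this step a carbon-carbon bond forms, a carbon-oxygen bond forms, a carbon-oxygen bond breaks and a carbon-carbon double bond becomes a single bond; the members are steps that start from one molecule, taken from a public data set and computed anew. Of a structure only the changing bonds, and which of them have an atom in common, decide on membership; 10 non-hydrogen atoms is the largest member's size.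

What is the molecule on the left, then? It is a carboxylic acid with a carbon-carbon double bond between C5 and C2, and one methylene group separates C2 from C6. Which bonds change? C6-C2 forms, and C5-C2 drops to a single bond. C6-O8 breaks, which takes the hydroxyl oxygen off the acid carbon, and C5-O8 forms, which puts that oxygen on the other end of the former double bond. What do you get on the right? The new feature is a three-membered ring of C2, the methylene carbon and C6, a ring ketone with C6 as its carbonyl carbon. C5 now bears a hydroxyl group beside its amino and methyl groups, and C2 bears four carbon neighbours. And at the saddle point? There the reacting atoms C2, C5, O8 and C6 form a ring of four atoms.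

Electronic energies in the gas phase, barriers from the minimum at the reactant end of the path; both levels on geometries from B3LYP-D3(BJ)/def2-SVP. This step's barrier reads 70.8 kcal/mol at B3LYP/def2-SVP and 70.2 kcal/mol at B3LYP-D3(BJ)/def2-SVP, a move by -0.6 kcal/mol. In its class, 125 steps computed alike, the same change comes to -0.6 kcal/mol in the median and to between -1.5 kcal/mol and +0.1 kcal/mol in eight of ten: this step lies inside that span. The class's median move, -0.6 kcal/mol, is smaller than the allowance, so it is the allowance that counts; what carries over to a next step computed alike is the barrier at B3LYP/def2-SVP plus the class's median, with an allowance of 0.9 kcal/mol, as an estimate of the barrier at B3LYP-D3(BJ)/def2-SVP: eight of ten or more of the counted steps lay inside. On this step itself the barrier at B3LYP/def2-SVP lies 0.6 kcal/mol from the one at B3LYP-D3(BJ)/def2-SVP; the median added brings it to 70.2 kcal/mol, 0.0 kcal/mol away: within the allowance. The 125 steps counted include this step.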